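The groups on the reacting atoms can be read straight off the drawing: `COC(=O)Oc1ccc[c:1]([O:3]/[C:8](C)=[N:6]/C)c1>>COC(=O)Oc1ccc[c:1]([N:6](C)[C:8](C)=[O:3])c1`. The step drawn here, read from left to right, is a Chapman rearrangement.

On the reactant side the molecule is an imidate. C1 is a carbon of a benzene ring, and the only atom it carries outside the ring is O3. O3 joins the ring to C8. C8 carries a methyl group and stands double-bonded to N6, and N6 carries a methyl group of its own. Each of the two ring carbons next to C1 bears a hydrogen. One of these two neighbours is bonded to the ring carbon that bears a methyl carbonate group, which places that group meta to C1. The oxygen of this group on the ring side is single-bonded to the carbonate carbon, which also carries a double-bonded oxygen and a methoxy group.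

On the product side the molecule is an amide. The ring is now attached through N6. N6 has three carbon partners: C1, C8 and its methyl group, with no hydrogen on it. C8 keeps its methyl group and has O3 as its double-bonded partner, and O3 now has C8 as its one neighbour.

One bond is new on the product side, C1-N6, and one is gone, C1-O3. The ring carbon C1 passes from oxygen to nitrogen. O3-C8 rises to a double bond. C8-N6 drops to a single bond. Neither side shows a formal charge.

The comparison is of electronic energies in the gas phase; both levels are run on one set of geometries, from B3LYP-D3(BJ)/def2-SVP; by reaction energy is meant the difference between the reactant and the product, each at its lowest located minimum. The reaction energy of this step is -22.1 kcal/mol at B3LYP-D3(BJ)/def2-SVP, -21.2 kcal/mol at B3LYP-D3(BJ)/def2-TZVP; that is a shift of +0.9 kcal/mol. For this class (151 counted steps), the median shift is +1.0 kcal/mol, with eight of ten between +0.2 kcal/mol and +1.6 kcal/mol; among those counted, this step lies inside that span. With a further step of this class in hand, the class's rule gives that step's reaction energy at B3LYP-D3(BJ)/def2-TZVP as the one at B3LYP-D3(BJ)/def2-SVP plus 1.0 kcal/mol, allowing 0.8 kcal/mol, as far as that span reaches from the median; the margin is on the shift between the two levels alone, not on how accurate either level is. Applied to this step, the rule turns -22.1 kcal/mol into -21.1 kcal/mol (plus 1.0 kcal/mol); at B3LYP-D3(BJ)/def2-TZVP the calculation gives -21.2 kcal/mol; the difference, 0.1 kcal/mol, is inside the margin.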